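Student: In `C[c:5]1[n:9][cH:6][cH:2][n:1][n:8]1.COC(=O)O[CH:3]=[CH2:4]>>COC(=O)O[C@@H:3]1[C@H:2]2[CH:6]=[N:9][C@:5](C)([N:8]=[N:1]2)[CH2:4]1`, which bonds have to be made and which have to go?

Tutor: Two new bonds have to be made, C5-C4 and C2-C3, and what goes is the double bond of the alkene: C4-C3 drops to a single bond. As drawn, from left to right, this step is a Diels-Alder reaction of an azine with an alkene. Let us take the molecules one at a time. On the left stands a six-membered ring of three nitrogens and three carbons, a methyl-substituted triazine. Beside it stands methyl vinyl carbonate. Its C3 carries one hydrogen and the oxygen of the carbonate group, and its end carbon C4 carries two hydrogens. In the triazine, C5 carries the methyl group and lies between N8 and N9, while C2 carries one hydrogen and lies between N1 and C6. On the right stands one bicyclic molecule with C2 and C5 as its bridgeheads, linked by three bridges of two atoms each: N1 and N8, C6 and N9, C3 and C4. As drawn, N8-N1 and N9-C6 are double bonds there, and C5-N8, N1-C2, C5-N9 and C6-C2 are single bonds. The four neighbours of C5 are now the methyl carbon, N8, N9 and C4; those of C2 are its hydrogen, N1, C6 and C3.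

A reaction energy is the difference between the separate, relaxed molecules of the two sides; the energies are electronic, in the gas phase; both levels are run on one set of geometries, from B3LYP-D3(BJ)/def2-SVP. This step's reaction energy reads -14.3 kcal/mol at B3LYP-D3(BJ)/def2-SVP and -18.8 kcal/mol at ωB97M-V/def2-TZVP; the shift is -4.5 kcal/mol. Among the 586 steps counted for this class, the shift has a median of -3.8 kcal/mol, eight of ten from -5.1 kcal/mol to -2.7 kcal/mol; this step, one of those counted, lies inside that span. For a further step in this class, the reaction energy at ωB97M-V/def2-TZVP is estimated as the one at B3LYP-D3(BJ)/def2-SVP less 3.8 kcal/mol, with a margin of 1.3 kcal/mol, that span's farthest reach from its median; such a margin covers the move from one level to the other and says nothing of the error left at the second. This step by the rule: -14.3 kcal/mol less 3.8 kcal/mol comes to -18.1 kcal/mol, against -18.8 kcal/mol at ωB97M-V/def2-TZVP, 0.7 kcal/mol away, inside the margin.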